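Student: the same two molecules can join in two senses here, so which orientation has which barrier, and what do the two transition states look like?

Start with what the drawings tell you. The first partner, `N#C[C:7]#[N+:1][O-:6]`, is a linear chain: a cyano group sits on C7, C7 is triply bonded to N1, and N1 carries a positive formal charge next to the negatively charged O6. The second partner, `C[C:3]1=[CH:4]CCC1=O`, is a ring of five carbon atoms with a ketone in it. Its double bond runs from C3 to C4. C3 bears a methyl group and is directly attached to the carbonyl carbon. C4 bears one hydrogen and is attached to a ring methylene group.

The chain has two ends that can bond, C7 and O6, and the double bond has two carbons, so there are two ways to pair them. On path 2, C7-C4 forms and O6-C3 forms, giving `C[C@:3]12[O:6][N:1]=[C:7](C#N)[C@H:4]1CCC2=O`. On path 1, C7-C3 forms and O6-C4 forms, giving `C[C@:3]12C(=O)CC[C@H:4]1[O:6][N:1]=[C:7]2C#N`. On either path the triple bond C7-N1 drops to a double bond, the double bond between C3 and C4 drops to a single bond, and C3 ends up with four non-hydrogen neighbours. On both paths the reacting atoms form a ring of five atoms at the transition state.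

Before any number, here is how a forecaster argued from the structures alone. The forecaster reasoned that C3, with its methyl group and the carbonyl beside it, would accept the small oxygen end more readily than the cyano-bearing carbon end. It reasoned also that conjugation with the carbonyl should make C4 the better partner for C7. The forecaster thought that the cyano group would weaken this second preference, but that it would leave its direction unchanged. The forecaster expected that path 2 would have the lower barrier by a clear margin.

A word on conventions: the level is ωB97M-V/def2-TZVP//B3LYP-D3(BJ)/def2-SVP in the gas phase and the energies are given in electronic energy, unless something else is named; a barrier is counted from the separated molecules. On the ranking of the two, the blind forecast that path 2 would have the lower barrier does not hold: the barrier in electronic energy above the separated molecules at ωB97M-V/def2-TZVP//B3LYP-D3(BJ)/def2-SVP in the gas phase on path 1, 14.0 kcal/mol, and that on path 2, 13.7 kcal/mol, are about the same.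

Now follow each path to its saddle point. The optimised structure shows 2.18 Å for C7-C4 and 2.47 Å for O6-C3 at the transition state of path 2. Turning to the other orientation, the forming bonds come to 2.23 Å for C7-C3 and 2.30 Å for O6-C4 at the transition state of path 1. To ask how far the bonds have come we need a yardstick: by bond order is meant the Wiberg bond order in the IAO basis, at B3LYP-D3(BJ)/def2-SVP. With that in hand, the mean share of their change in bond order that the two forming bonds have made at the transition state of path 1, 26%, and that at the transition state of path 2, 24%, are about the same. As for the position along the path, the transition state is early in both paths.

Where do the two saddle points differ? Look at how evenly the bond changes proceed: the synchronicity at the transition state of path 1, 0.95, is larger than that at the transition state of path 2, 0.74.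

What about the products? In the calculation, the reaction energy in electronic energy between the separate, relaxed molecules of the two sides at ωB97M-V/def2-TZVP//B3LYP-D3(BJ)/def2-SVP in the gas phase on path 1, -46.9 kcal/mol, and that on path 2, -46.8 kcal/mol, are about the same.

You may also ask what the barriers look like at the level of the geometries themselves. There, the barrier in electronic energy above the separated molecules at B3LYP-D3(BJ)/def2-SVP in the gas phase on path 1, 10.4 kcal/mol, and that on path 2, 9.7 kcal/mol, are about the same.

Back to your question, then. From the common zero, the barrier in electronic energy above the separated molecules at ωB97M-V/def2-TZVP//B3LYP-D3(BJ)/def2-SVP in the gas phase of path 2 and that of path 1 lie 0.3 kcal/mol apart, which counts as about the same. The computed verdict is that path 2 and path 1 lie too close to name a winner.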